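`O=[C:7]1[CH2:6][C@H:4]2O[C@@H:8]12`

Start with the bonds that have to be made and broken, C7-C6, C4-C8, C7-C8 and C6-C4, in `O=[C:7]1[CH2:6][C@H:4]2O[C@@H:8]12>>O=[C:7]=[CH:8]O[CH:4]=[CH2:6]`. In this step, as in every member of its class, two carbon-carbon bonds break and two carbon-carbon single bonds become double bonds; the members are steps that start from one molecule, all from two public data sets and recomputed here. The class takes in which changing bonds share an atom and leaves out all else in a structure; in size the members go up to 10 non-hydrogen atoms.

The starting molecule is a bicycle of six heavy atoms: a cyclobutanone with an epoxide fused onto it. The four-membered carbon ring runs C7, C6, C4, C8. The three-membered ring is made of C4, C8 and the epoxide oxygen that bridges them. C7 is the ketone carbon, with its carbonyl oxygen outside the ring. C6 is the ring methylene, placed between C7 and C4. C4 and C8 each carry one hydrogen, and they are the two stereocentres of the drawing. C8 is bonded to the ketone carbon, and C4 to the methylene. C7-C6 breaks, which opens the four-membered ring. C4-C8 breaks as well, and this is the edge that the two rings share. C7-C8 rises to a double bond, giving a ketene with the carbonyl oxygen on C7, while C8 now bears one hydrogen and the ether oxygen. C6-C4 rises to a double bond, giving a vinyl group, with C6 as its methylene end and C4 bearing one hydrogen and that same oxygen. The product is an open chain with no ring.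

Counted from the minimum at the reactant end of the path: electronic energies, gas phase, geometries from B3LYP-D3(BJ)/def2-SVP throughout. +5.2 kcal/mol: by so much this step's barrier moves from B3LYP-D3(BJ)/def2-SVP, 29.2 kcal/mol, to ωB97M-V/def2-TZVP, 34.4 kcal/mol. Over 67 steps of the class, computed alike, that change has a median of +4.6 kcal/mol; its middle eight tenths run from +2.3 kcal/mol to +6.7 kcal/mol: this step lies inside that span. The barrier at B3LYP-D3(BJ)/def2-SVP with the class's median added came within 2.3 kcal/mol of the barrier at ωB97M-V/def2-TZVP in eight of ten or more of these steps: allow for as much on a next step of the class. On this step itself the barrier at B3LYP-D3(BJ)/def2-SVP lies 5.2 kcal/mol from the one at ωB97M-V/def2-TZVP; the median added brings it to 33.8 kcal/mol, 0.6 kcal/mol away: within the allowance. This step is itself among the 67 steps counted.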